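`O=[C:8]=[CH2:2].NC[CH2:1][NH2:7]`

C8-H1 and C2-H7 have to form, and C1-H1 and N7-H7 have to break, in `O=[C:8]=[CH2:2].NC[CH2:1][NH2:7]>>O=[CH:8][CH3:2].[H]/[N:7]=[CH:1]\CN`. The steps classed with this one are steps that start from two molecules, taken from a public data set and computed anew; they share one pattern of bonds with it: two carbon-hydrogen bonds form, a carbon-hydrogen bond breaks, a hydrogen-nitrogen bond breaks, a carbon-nitrogen single bond becomes a double bond and a carbon-carbon double bond becomes a single bond. The class takes in which changing bonds share an atom and leaves out all else in a structure; in size the members go up to 10 non-hydrogen atoms. One partner is ketene: C8 carries the oxygen and is double-bonded to C2, a terminal methylene carbon. The other is ethane-1,2-diamine: C1 is a methylene carbon carrying H1, a second hydrogen, N7 and the aminomethyl arm, and N7 is a primary amine nitrogen holding H7 and one other hydrogen. Both transferred hydrogens pass from the diamine to ketene: the carbon-bound H1 goes to the carbonyl carbon C8, and the nitrogen-bound H7 goes to the methylene carbon C2. At the saddle point the reacting atoms form a ring of six atoms: C8, H1, C1, N7, H7 and C2. C1-N7 rises to a double bond and C2-C8 drops to a single bond. New in the products: acetaldehyde, where C8 now bears the former H1 beside its oxygen and C2 is a methyl carbon with the former H7 as its third hydrogen; and an imine, where C1 bears one hydrogen and the aminomethyl arm, and N7 bears one hydrogen. Counted from the separated molecules: electronic energies, gas phase, geometries from B3LYP-D3(BJ)/def2-SVP throughout. This step's barrier is 56.6 kcal/mol at M06-2X/def2-TZVP and 56.2 kcal/mol at ωB97M-V/def2-TZVP: it moves by -0.4 kcal/mol. Of its class 62 steps are computed alike: for them that move has a median of +0.6 kcal/mol, and eight of ten lie between -0.1 kcal/mol and +1.1 kcal/mol: this step lies under the lower end of that span. Here the allowance outweighs the class's median move, +0.6 kcal/mol; the barrier at ωB97M-V/def2-TZVP of a next step computed alike is estimated by its barrier at M06-2X/def2-TZVP with the class's median added, give or take 0.7 kcal/mol: of the steps counted, eight of ten or more bear that out. Left as it stands, this step's 56.6 kcal/mol at M06-2X/def2-TZVP lies 0.4 kcal/mol from its barrier at ωB97M-V/def2-TZVP; the class's median added gives a sum of 57.2 kcal/mol, 1.0 kcal/mol away: outside the allowance; for this one step adding the median widens the miss. The 62 steps counted include this step.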